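In `C[N:3]1[C:6](=O)[CH2:2][C@@:9]1(C)c1ccc(Br)cc1>>C[N:3]=[C:6]=O.C[C:9](c1ccc(Br)cc1)=[CH2:2]`, which bonds change, how high is the barrier of this step, and what margin does it give for a further one?

C2-C6 and C9-N3 have to break; no bond forms between atoms that were unbonded, and the new bonding lies in C2-C9 and N3-C6, each of which rises to a double bond. The step drawn here, read from left to right, is a [2+2] cycloreversion of a beta-lactam to an alkene and an isocyanate.

The reactant holds a four-membered ring of N3, C6, C2 and C9. N3 is the ring nitrogen and carries a methyl group. C6 is the carbonyl carbon of the lactam, bonded to N3 and C2. C2 is a methylene carbon between C6 and C9. C9 is a quaternary carbon, the one stereocentre of the reactant, and it bears a methyl group and a para-bromophenyl ring beside its ring bonds to C2 and N3. The products are methyl isocyanate, whose C6 now bears two double bonds, to N3 and to oxygen, and an alkene with a methylene end at C2 and, at C9, the methyl group and the para-bromophenyl ring.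

Both barriers start from the reactant at its lowest located minimum; B3LYP-D3(BJ)/def2-SVP is the level of geometries, harmonic frequencies and energies alike; the gas is ideal, 1 atm, 298.15 K; in this class one molecule passes through the saddle point. To the electronic barrier are added the changes in zero-point energy and thermal enthalpy and the entropy term, which is minus the temperature times the change in entropy. This step's barrier goes from 45.3 kcal/mol in electronic energy to 43.3 kcal/mol in free energy: by -2.0 kcal/mol. Counted over 46 of the class's steps, the correction has a median of -3.9 kcal/mol; the middle four fifths reach from -4.8 kcal/mol to -2.3 kcal/mol; the step told here lies over that range. On a further step of the class take 3.9 kcal/mol off the electronic barrier and keep a margin of 1.6 kcal/mol: that held in at least four of five counted steps. Here: 41.4 kcal/mol with the median correction, 43.3 kcal/mol by the calculation: 1.9 kcal/mol apart, outside the margin.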